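In `COC(=O)[C@@:5]12[C@](C)(CO)C[C@@H:3]([CH:9]=[CH:7]1)[O:1][C:2]2=O>>COC(=O)[C:5]1=[CH:7][CH:9]=[CH:3]C[C@@]1(C)CO.O=[C:2]=[O:1]` the bonds to be broken are C5-C2 and C3-O1, and no link between two atoms not already joined has to be made. The step drawn here, read from left to right, is a retro-Diels-Alder loss of carbon dioxide from the bicyclic adduct of a 2-pyrone and an alkene. The reactant `COC(=O)[C@:5]12[CH:7]=[CH:9][C@H:3](C[C@@]1(C)CO)[O:1][C:2]2=O` has two bridgehead carbons, C5 and C3, and three bridges of two atoms run between them. One bridge is C2 and O1, where C2 also carries a double-bonded oxygen. Another bridge is the double bond C7-C9, with C7 bonded to C5 and C9 bonded to C3. The third joins a methylene group on C3 to a carbon on C5 that carries a methyl and a hydroxymethyl group. Beyond its three ring bonds, C5 carries the methyl ester group and no hydrogen. Beyond its three ring bonds, C3 carries one hydrogen. C2 departs with both its oxygens as `O=[C:2]=[O:1]`, and O1-C2 rises to a double bond. On the carbon side, C5-C7 and C9-C3 each rise to a double bond, and C7-C9 drops to a single bond. The ring of `COC(=O)[C:5]1=[CH:7][CH:9]=[CH:3]C[C@@]1(C)CO` has six members: C5, C7, C9, C3, the methylene carbon and the carbon with the methyl and hydroxymethyl groups. The methyl ester group stands on C5, at one end of the diene, and C3, at the other end, is bonded to the methylene carbon. The structures are the gas-phase ones throughout, and a solvent model is laid on them in single-point calculations; barriers are heights above the reactant at its lowest located minimum; all barriers rest on electronic energies from B3LYP-D3(BJ)/def2-SVP. For this step a barrier of 28.6 kcal/mol in the gas phase stands beside one of 28.1 kcal/mol in a conductor-like polarizable continuum model of acetonitrile, a shift of -0.5 kcal/mol with the change of medium. In the class as counted, 400 steps, the median of the shifts is -1.8 kcal/mol, and -2.4 kcal/mol to -0.8 kcal/mol is the span of eight in ten; this step, itself counted, lies above that span. With a further step of the class in view, its barrier in the gas phase less 1.8 kcal/mol stands for the one in the conductor-like model of acetonitrile, the margin being 1.0 kcal/mol (so far does the span reach from its median); the margin tells how well the one medium's barrier can stand in for the other's, nothing on the continuum model's accuracy; at 1.0 kcal/mol the margin is over half of the median's 1.8 kcal/mol: the rule says which way the barrier shifts rather than how far. On the present step 28.6 kcal/mol less 1.8 kcal/mol comes out at 26.8 kcal/mol, while the conductor-like model of acetonitrile gives 28.1 kcal/mol, so that 1.3 kcal/mol lies between the two, outside the margin; had nothing been taken off, only 0.5 kcal/mol would lie between the two: this step is served better without the rule.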